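`C[C@@H:4](C1OCCO1)[C:9](=O)[CH:8]=[N+:1]=[N-:7]>>C[C@@H:4](C1OCCO1)[CH:8]=[C:9]=O.[N:1]#[N:7]`

`C[C@H:4](Br)[C:9](=[O:2])[CH:8]=[N+:1]=[N-:7]>>C[C@H:4](Br)[CH:8]=[C:9]=[O:2].[N:1]#[N:7]`

The two reactions drawn here belong to one class: read from left to right, each is a Wolff rearrangement.

Both the 1,3-dioxolan-2-yl member and the bromo member start from a diazo ketone with the same reacting core. The carbonyl carbon C9 is joined on one side to the diazo carbon C8, which carries one hydrogen and the nitrogen atoms N1 and N7, and on the other side to C4, which carries a methyl group and one hydrogen. In each reaction C8-N1 breaks, C4-C9 breaks and the new bond C4-C8 forms, and C9-C8 rises to a double bond and N1-N7 to a triple bond. N1 and N7 leave as dinitrogen. The organic product is a ketene, in which C8 is double-bonded to C9 and C9 keeps its oxygen.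

The one group that is changed is the third substituent on C4. In the 1,3-dioxolan-2-yl member it is a 1,3-dioxolan-2-yl group, attached through the ring carbon between the two oxygens; in the bromo member it is a bromine atom. The dioxolane ring has five members, three carbons and two oxygens. In both members the group stands directly on C4, the atom that loses one carbon-carbon bond and gains another, and it remains there in the ketene.

No structure is optimised anew for the other kind of energy: geometries and harmonic frequencies are those of B3LYP-D3(BJ)/def2-SVP; for either member a barrier is the height above the reactant at its lowest located minimum; every barrier below is computed at B3LYP-D3(BJ)/def2-SVP in the gas phase; a gap is called only where it is larger than 1.0 kcal/mol; a zero-point-corrected energy holds the electronic energy and the zero-point energy of the harmonic vibrations. For the 1,3-dioxolan-2-yl member the barrier in electronic energy is 43.2 kcal/mol, for the bromo member it is 45.4 kcal/mol; between the two lies a gap of 2.2 kcal/mol, the 1,3-dioxolan-2-yl member being the lower. In the zero-point-corrected energy one finds a barrier of 39.4 kcal/mol for the 1,3-dioxolan-2-yl member and of 41.7 kcal/mol for the bromo member; the gap is 2.3 kcal/mol, and the lower barrier is the 1,3-dioxolan-2-yl member's. With the change of the kind of energy the 1,3-dioxolan-2-yl member's barrier moves by -3.8 kcal/mol and the bromo member's by -3.7 kcal/mol; the gap, the bromo member's barrier less the 1,3-dioxolan-2-yl member's, goes from +2.2 kcal/mol to +2.3 kcal/mol: a move of 0.1 kcal/mol. For the 135 pairs counted in this class, which 108 reactions make up, a barrier's move has a median size of 3.7 kcal/mol, a gap's move one of 0.2 kcal/mol, and eight of ten gaps move by no more than 0.4 kcal/mol; where the gap is called in electronic energy, in 64 pairs, the order holds in the zero-point-corrected energy in 54, turns in none and is too close to call in 10; this pair is among those counted. If a further pair of this class is in question, take the gap in electronic energy as the estimate of the gap in the zero-point-corrected energy, usually to within 0.4 kcal/mol; a barrier by itself moves by 3.7 kcal/mol in the median, at least twice as far as a gap (0.2 kcal/mol); what is counted is how the change of the kind of energy carries through a pair, not the error of the harmonic treatment. Here the gap moves by 0.1 kcal/mol and so lies within the 0.4 kcal/mol that eight of ten keep; the order of the two holds, with the 1,3-dioxolan-2-yl member the lower in electronic energy as in the zero-point-corrected energy.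

How often such an estimate holds was counted on some computed cases of the class; for further cases it may hold less often.

Outside that comparison, on the same geometries, the more reliable ωB97M-V/def2-TZVP gives electronic barriers of 31.6 kcal/mol for the 1,3-dioxolan-2-yl member and 35.2 kcal/mol for the bromo member.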